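`FC(F)(F)[C@@](C(=O)Nc1ccc(S([NH:7][C@@H:4]2[CH2:8][CH2:3][CH2:6][CH2:5][C@@H:2]2[CH:1]2CCCCC2)(=O)=O)cc1Cl)(O)C`

A: A benzene ring links through a sulfonyl group and the nitrogen N7 to a cyclohexane ring at C4, and that cyclohexane ring holds a cyclohexyl ring directly through the bond C2-C1. The benzene ring also carries a chlorine and an amide nitrogen, whose carbonyl leads to a carbon with methyl, hydroxyl and trifluoromethyl groups.

B: Here it is: `FC(F)(F)[C@@](C(=O)Nc1ccc(S([NH:7][C@@H:4]2[CH2:8][CH2:3][CH2:6][CH2:5][C@@H:2]2[CH:1]2CCCCC2)(=O)=O)cc1Cl)(O)C`. The moving part is the ring C4-C8-C3-C6-C5-C2. The motion is a cyclohexane ring moving out of its chair.

A: Which chair does the path leave?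

B: The chair is the one in which N7 on C4 is equatorial and C1 on C2 is axial. The path starts from this chair, which need not be the lower one.

A: What supplied the energies?

B: Both geometries and energies stem from the neural network potential OrbMol v2.

A: Where does the step stop?

B: A chair stands at the start and a twist-boat at the end. The step stops before the inverted chair, which was not calculated.

A: The forecaster took the unsubstituted ring as the baseline, with a half-chair-like crest on the way out of the chair and a twist-boat some way above it. Here the start looked strained, for the branched cyclohexyl group at C1 pressed on the axial hydrogens across the ring face and sat gauche to N7. As the ring twisted, the forecaster pictured C2 swinging its substituent outward into a pseudo-equatorial position, easing those contacts and lowering both crest and end by a little. Flattening around the C2-C4 bond would push C1 and N7 toward eclipsing, but the ring could flatten elsewhere, and the forecaster therefore allowed the barrier only a modest fall. The aryl sulfonyl part and the trifluoromethyl carbinol were taken to follow along, with dispersion between the cyclohexyl group and the arene perhaps favouring the compact start a little.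

B: Barriers start from the starting form, in gas-phase electronic energy. The path crosses a saddle point 8.3 kcal/mol above the start. The path was traced from a single starting conformer. For the barrier the forecast came to 9.5 kcal/mol, 1.2 kcal/mol too high.

A: And the end of the path?

B: The end lies 4.6 kcal/mol above the start. For the end minus the start the forecast came to 4.0 kcal/mol, 0.6 kcal/mol too low. The profile also holds a return barrier of 3.7 kcal/mol.

A: How does the ring's pucker run along the path?

B: The ring's puckering amplitude is 0.60 Å in the chair, 0.63 Å in the transition state and 0.79 Å in the twist-boat.

A: What reference stands behind those energies?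

B: The potential was fitted to ωB97M-V/def2-TZVPD.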